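Student: How close can one come to the barrier and the transition state of this ring opening from the drawn structures alone?

A fair test needs a forecaster who saw only the structures, the list of bonds that change, the method and the medium, and saw nothing of what the calculation gave. What lay before it was `C[C:4]1=[CH:2][NH:1][C:6]1=O>>[H]/[N:1]=[CH:2]\[C:4](C)=[C:6]=O`. The reactant `C[C:4]1=[CH:2][NH:1][C:6]1=O` is a ring of four atoms, N1, C2, C4 and C6. C4 bears a methyl group, C6 bears an oxygen outside the ring, and N1 bears a hydrogen. In the product `[H]/[N:1]=[CH:2]\[C:4](C)=[C:6]=O` the ring is gone. N1-C6 breaks. C4-C2 drops to a single bond, N1-C2 rises to a double bond, and C6-C4 rises to a double bond, so C6 ends up doubly bonded on both sides.

The forecaster reasoned that this is an electrocyclic opening involving four electrons. It reasoned that opening the small ring and gaining a conjugated chain would push the reaction forward. The forecaster thought that the lost interplay of N1 with the carbonyl group and the high energy of a ketene should pull the other way. The forecaster concluded that the two ends of the path should lie close in energy, and that the transition state should therefore stand midway between them. The forecaster argued that the lone pair on nitrogen would ease the reverse closure, and that the forward barrier should for that reason be lower than in the all-carbon analogue. For N1-C6 it expected a clear stretch beyond the resting length, with the bond still partly in place.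

Now to the computed path, geometry before energy. The ring bond begins with an N1-C6 distance of 1.47 Å at the reactant end of the path, and the optimised saddle point has an N1-C6 distance of 2.09 Å at the transition state. On that length, the forecast of 2.05 Å for N1-C6 came out 0.04 Å too short, which counts as a hit.

For the electronic side a convention is needed: by bond order is meant the Wiberg bond order in the IAO basis, by charge the IAO charge. The breaking bond keeps a bond order of 0.43 for N1-C6 at the transition state, and N1-C6 stands at 59% of its change in bond order. Around the ring of four reacting atoms one finds a bond order of 1.27 for C6-C4, a bond order of 1.41 for C4-C2 and a bond order of 1.37 for N1-C2. Nitrogen goes from N1 with a charge of -0.42 e at the reactant end of the path to N1 with a charge of -0.53 e at the transition state. As for where the saddle point stands along the path, the blind forecast that the transition state would be central holds: the transition state is central.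

The height remains. One note on energies: unless something else is named, an energy here is an electronic energy at B3LYP-D3(BJ)/def2-SVP in the gas phase, and a barrier is counted from the minimum at the reactant end of the path. The calculation finds a barrier of 25.9 kcal/mol in electronic energy above the minimum at the reactant end of the path at B3LYP-D3(BJ)/def2-SVP in the gas phase. The blind forecast of 29.0 kcal/mol for the barrier in electronic energy above the minimum at the reactant end of the path at B3LYP-D3(BJ)/def2-SVP in the gas phase came out 3.1 kcal/mol too high.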